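How high is the barrier for `Brc1ccc([CH2:1][OH:3])cc1.CC(C)[CH:9]=[O:4]>>Brc1ccc([CH:1]=[O:3])cc1.CC(C)[CH2:9][OH:4]`, and what has to happen to the atoms on the way?

Two bonds have to be made, H1-C9 and H3-O4, and two have to be broken, H1-C1 and O3-H3. Read those four bonds as two hydrogen transfers: H1 leaves C1 and ends on C9, and H3 leaves O3 and ends on O4.

Now look at what stays behind on each partner. In the left-hand molecule, `[OH:3][CH2:1]c1ccc(Br)cc1`, C1 is a carbon on the ring that carries two hydrogens and the oxygen O3, and O3 carries H3: this is an alcohol. Take away H1 and H3, and C1 keeps one hydrogen, the ring and O3, while C1-O3 rises to a double bond. The alcohol has become the aldehyde `O=Cc1ccc(Br)cc1`.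

The right-hand molecule, `CC(C)[CH:9]=[O:4]`, runs the same bookkeeping backwards. C9 carries one hydrogen, an isopropyl group and a double bond to O4. C9 receives H1, O4 receives H3, and C9-O4 drops to a single bond. The aldehyde has become the alcohol `CC(C)CO`.

One molecule gives up two hydrogens, and the other takes up those same two. The bromine stands para to C1 on the ring, and its bond to the ring stays as drawn on both sides. The reacting atoms C1, O3, C9 and O4 belong to two separate molecules, which have to meet for H1 and H3 to pass between them. The calculation treats all six bond changes as a single step through one saddle point, and the height of that saddle point is your question.

No structure was relaxed in a solvent: each number there rests on single points at the gas-phase geometries and is set against the gas phase; energies are electronic, at B3LYP-D3(BJ)/def2-SVP, the barrier counted from the complex of the two partners; 0.5 kcal/mol or less counts as about the same. For the two hydrogens passing from one partner to the other, the calculation finds a barrier of 28.8 kcal/mol in the gas phase.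

Acetonitrile lowers the barrier by 0.4 kcal/mol in the conductor-like model and lowers it by 0.8 kcal/mol in SMD: the first counts as about the same as in the gas phase. Toluene lowers the barrier by 0.1 kcal/mol in the conductor-like model and lowers it by 0.4 kcal/mol in SMD: both count as about the same as in the gas phase. In the conductor-like model the barrier comes out about the same in acetonitrile and in toluene: 0.3 kcal/mol apart.

The charges are IAO charges. The named atoms are C1, H1, O3 and H3 of the alcohol and C9 and O4 of the aldehyde as drawn: H1-C1 and O3-H3 break, H1-C9 and H3-O4 form, C1-O3 rises to a double bond and C9-O4 drops to a single bond. The named atoms bear about as much charge, whatever its sign, at the transition state as at the reactant end of the path. Of every 100 steps computed alike whose named atoms bear about as much charge, signs aside, at the transition state, acetonitrile in the conductor-like model lowers the barrier in 46, leaves it about the same in 36 and raises it in 18: this step is one of the 36 with about the same barrier; in SMD acetonitrile lowers this step's barrier.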